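`[CH:8]#[N+:9][O-:7].C[C:5]1=[CH:1]CCC1=O`

Two bonds have to be made in this step: C8-C5 forms between the carbon end of `[CH:8]#[N+:9][O-:7]` and the methyl-bearing alkene carbon of `C[C:5]1=[CH:1]CCC1=O`, and O7-C1 forms between the oxide oxygen and the other alkene carbon. No bond is broken outright. In the drawn structures C8-N9 drops to a double bond and C5-C1 drops to a single bond, and the product `C[C@:5]12[CH:8]=[N:9][O:7][C@H:1]1CCC2=O` carries a new five-membered ring fused to the cyclopentanone along C5-C1. With labels the step is `[CH:8]#[N+:9][O-:7].C[C:5]1=[CH:1]CCC1=O>>C[C@@:5]12C(=O)CC[C@@H:1]1[O:7][N:9]=[CH:8]2`. At the saddle point the reacting atoms form a ring of five atoms.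

The saddle point and the minima on both sides were optimised at B3LYP-D3(BJ)/def2-SVP in the gas phase; every other level discussed is a single point on those geometries. What remains open is a matter of numbers. How high is the barrier at the geometry's own level? By how much does the number differ when the energy is evaluated again at each of the two other levels?

A convention is needed before any energy is quoted: energies are given in electronic energy at B3LYP-D3(BJ)/def2-SVP in the gas phase, unless something else is named, and a barrier is counted from the separated molecules.

The shifts are taken up before the barriers themselves, beginning with the level that keeps a double-zeta basis set. In electronic energy in the gas phase, the change from B3LYP-D3(BJ)/def2-SVP to B3LYP/6-31G(d)//B3LYP-D3(BJ)/def2-SVP raises the barrier, counted from the separated molecules, by 5.2 kcal/mol (this shift includes the effect of dropping the dispersion correction). The second comparison keeps the method of the optimisation and exchanges only the basis set. In electronic energy in the gas phase, the change from B3LYP-D3(BJ)/def2-SVP to B3LYP-D3(BJ)/def2-TZVP//B3LYP-D3(BJ)/def2-SVP raises the barrier, counted from the separated molecules, by 2.6 kcal/mol.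

These statements concern this one saddle point and these three levels, and nothing beyond them is shown. For the barriers themselves, on the geometries optimised at B3LYP-D3(BJ)/def2-SVP, the saddle point's and those of the minima on both sides, the barrier in electronic energy above the separated molecules in the gas phase comes to 10.6 kcal/mol at B3LYP-D3(BJ)/def2-SVP, 15.7 kcal/mol at B3LYP/6-31G(d) and 13.1 kcal/mol at B3LYP-D3(BJ)/def2-TZVP.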